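I read the bonds to make and break off the drawing: `CC(=O)N(C[CH:2]=[CH2:9])c1nc(-n2nc(C)cc2C)nc(-c2cccc(C#N)c2)[c:5]1>>CC(=O)N1C[CH:2][CH2:9][c:5]2c(-c3cccc(C#N)c3)nc(-n3nc(C)cc3C)nc21`. C9-C5 forms. No drawn bond breaks. C9-C2 turns into a single bond. Those are the bonds I will track.

Now the neighbours. C5 is the radical carbon. It sits in a six-membered ring with four carbons and two nitrogens. One ring neighbour of C5 carries the cyanophenyl group. The other carries the nitrogen, and that nitrogen also bears an acetyl group. C2 and C9 are the two alkene carbons. C9 is the terminal methylene. C2 is joined through a methylene to the nitrogen. In the product, C2 is drawn as the radical carbon.

In kind, the step is a closure of a six-membered ring by an aryl radical at an allyl group.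

I have two questions. How far apart are C9 and C5 in the transition structure? What happens to the alkene bond there? I take them one at a time.

For the new bond, the calculation shows a C9-C5 length of 2.28 Å in the transition structure. For comparison, I note C9-C5 measuring 1.51 Å at the end of the path.

Now I line up the alkene bond across the three pictures: C9-C2 measuring 1.32 Å at the path's start, C9-C2 measuring 1.35 Å in the transition state and C9-C2 measuring 1.49 Å at the product end of the path.

That settles the geometry. Next I ask how high the climb is, and where the step lands. For these energies, gas-phase electronic energy is meant, measured from the minimum on the reactant side. The energies and coordinates were taken from a neural network potential, OrbMol v2. For this closure the computation returns a 6.1 kcal/mol barrier. The step closes with a reaction energy of -37.0 kcal/mol, between the minima at either end. A single starting conformer lies behind the barrier. The potential was built to copy ωB97M-V with def2-TZVPD.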